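`CCOC(=O)/[C:2]([CH:7]=[CH2:1])=[CH:11]/[CH:9]=[CH:4]\[CH3:6]>>CCOC(=O)[C:2](=[CH:7]/[CH3:1])/[CH:11]=[CH:9]\[CH:4]=[CH2:6]`

`O=[N+]([O-])c1ccc(/[C:2]([CH:7]=[CH2:1])=[CH:11]/[CH:9]=[CH:4]\[CH3:6])cc1>>O=[N+]([O-])c1ccc([C:2](=[CH:7]/[CH3:1])/[CH:11]=[CH:9]\[CH:4]=[CH2:6])cc1`

The two reactions shown share their class: either one, taken from left to right as drawn, is a [1,7]-sigmatropic hydrogen shift.

One group is swapped between the two structures, the one on C2: an ethoxycarbonyl group in the ethoxycarbonyl member, a 4-nitrophenyl group in the 4-nitrophenyl member. Left-hand side of each: one open chain of seven carbons, running C1, C7, C2, C11, C9, C4, C6, with three alternating double bonds. C1 is a methylene end; C6 is a methyl end and carries H6. Right-hand side of each: again one open chain, now with the methyl end at C1 and the methylene end at C6.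

The bond changes are the same in both members. H6-C1 forms as a new bond. H6-C6 breaks. C6-C4, C9-C11 and C2-C7 each rise to a double bond. C4-C9, C11-C2 and C7-C1 each drop to a single bond.

On both sides the varied group stands on C2, directly on an atom whose bonds change. C1, the carbon bonded to H6 on the right-hand side, is two bonds from C2; C6, its counterpart on the left-hand side, is four bonds from C2. In the ethoxycarbonyl member C2 is bonded to the carbonyl carbon of the ester, and the ethyl group sits further off, on the ester oxygen. In the 4-nitrophenyl member C2 is bonded to a carbon of the benzene ring, and the nitro group sits further off, on the ring carbon opposite that one.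

The four numbers rest on the structures optimised at B3LYP-D3(BJ)/def2-SVP; a difference of 1.0 kcal/mol or less is too close to call; above that, the lower reaction energy is the more negative or less positive one; a reaction energy is, for both members, the difference between the reactant and the product, each at its lowest located minimum, left-hand side subtracted from right-hand side; neither the kind of energy nor the medium changes: each number is an electronic reaction energy in the gas phase.

At B3LYP-D3(BJ)/def2-SVP, 0.6 kcal/mol is computed as the reaction energy of the ethoxycarbonyl member, 1.4 kcal/mol as that of the 4-nitrophenyl member, 0.8 kcal/mol from each other: no lower member is named.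

The ethoxycarbonyl member's reaction energy at ωB97M-V/def2-TZVP amounts to -2.1 kcal/mol, the 4-nitrophenyl member's to 0.7 kcal/mol: a difference of 2.8 kcal/mol, and the ethoxycarbonyl member lies lower.

The difference, the 4-nitrophenyl member's reaction energy less the ethoxycarbonyl member's, is itself a reaction energy: that of a formal exchange, the 4-nitrophenyl member's reaction run forwards and the ethoxycarbonyl member's run backwards.

On going from B3LYP-D3(BJ)/def2-SVP to ωB97M-V/def2-TZVP the reaction energy of the ethoxycarbonyl member shifts by -2.7 kcal/mol, the one of the 4-nitrophenyl member by -0.7 kcal/mol: the difference goes from +0.8 kcal/mol to +2.8 kcal/mol, a change of 2.0 kcal/mol.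

Within the class (164 counted pairs from 66 reactions), a reaction energy shifts by 0.7 kcal/mol in the median, a difference by 1.2 kcal/mol (sizes only); eight in ten differences change by 2.3 kcal/mol at most; of 96 pairs with a lower member at B3LYP-D3(BJ)/def2-SVP, that member is still the lower at ωB97M-V/def2-TZVP in 80, the other one in none, and the call is too close in 16; this pair was itself counted.

If a further pair from the class is to be judged, estimate the difference at ωB97M-V/def2-TZVP by the one at B3LYP-D3(BJ)/def2-SVP; eight times out of ten the two lie within 2.3 kcal/mol; in 80 of the 96 ranked pairs the lower member stays the same; for a single reaction energy the median shift, 0.7 kcal/mol, is not above the 1.2 kcal/mol by which a difference changes; whether either level is right in itself, these counts do not say.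

Carried over unchanged, this pair's difference would be off by 2.0 kcal/mol, within the 2.3 kcal/mol allowed; the call is too close at B3LYP-D3(BJ)/def2-SVP; at ωB97M-V/def2-TZVP the lower reaction energy belongs to the ethoxycarbonyl member.

How often such an estimate holds was counted on some computed cases of the class; for further cases it may hold less often.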